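Bonds to make and break in `C1CCC([NH2+:8][BH3-:1])C1.C[N:2]=[CH2:6]>>C1CCC([NH:8][BH2:1])C1.C[NH:2][CH3:6]`: H8-N2 and H1-C6 form, H8-N8 and B1-H1 break. The step drawn here, read from left to right, is a transfer of two hydrogens from an amine borane to an imine. The amine borane is a cyclopentyl amine whose nitrogen, N8, is bonded to boron, B1. Drawn charges: N8 carries a formal plus, B1 a formal minus, and the molecule is neutral overall. N8 has four neighbours: a carbon of the five-membered ring, B1, H8 and one further hydrogen. B1 has N8 and three hydrogens, H1 among them. In the imine, N2 bears a methyl group and is double-bonded to C6, a methylene end. The boron product is drawn with no formal charges: N8 has three neighbours, the ring carbon, B1 and a hydrogen, and B1 has N8 and two hydrogens. C6-N2 drops to a single bond. The other product is dimethylamine: N2 now bears the former H8 and two methyl groups, and C6, with the former H1 on it, is one of those two. Every barrier here is an electronic energy at B3LYP-D3(BJ)/def2-SVP; as its zero a barrier has the separated molecules; a solvent model enters by single points alone, on the geometries optimised in the gas phase. This step has a barrier of 5.2 kcal/mol in the gas phase and one of 9.7 kcal/mol in a conductor-like polarizable continuum model of toluene: a change of +4.5 kcal/mol. Across the 117 steps counted in this class, a median shift of +5.2 kcal/mol is found, and a span of +3.7 kcal/mol to +6.1 kcal/mol for eight of ten; this step is one of the counted; it lies within that span. Turning to a further step of this class, its barrier in the gas phase plus 5.2 kcal/mol stands for the one in the conductor-like model of toluene; the margin on that is 1.5 kcal/mol, the farthest that the span runs from its median; that margin is on the change of medium alone. On the present step 5.2 kcal/mol plus 5.2 kcal/mol comes out at 10.4 kcal/mol; in the conductor-like model of toluene the calculation finds 9.7 kcal/mol, so that 0.7 kcal/mol lies between the two, inside the margin; had nothing been added, 4.5 kcal/mol would lie between the two. B3LYP-D3(BJ)/def2-SVP puts this step's gas-phase barrier too low: on the same geometries ωB97M-V/def2-TZVP gives 13.4 kcal/mol.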